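The methyl member is drawn as `C/[CH:1]=[CH:4]/C.CC(C)[C:9](=[O:8])[O:5][OH:3]>>C[C@@H:1]1[C@@H:4](C)[O:3]1.CC(C)[C:9]([OH:8])=[O:5]`, and the trifluoromethoxy member as `C/[CH:1]=[CH:4]/OC(F)(F)F.CC(C)[C:9](=[O:8])[O:5][OH:3]>>C[C@@H:1]1[C@@H:4](OC(F)(F)F)[O:3]1.CC(C)[C:9]([OH:8])=[O:5]`. Taken from left to right as drawn, each of the two reactions is an epoxidation of an alkene by a peracid (the Prilezhaev reaction).

The same peracid stands on the left-hand side of the methyl member and of the trifluoromethoxy member, and the same carboxylic acid stands on the right-hand side of each. In the peracid, O3 carries H3 and is joined to O5; O5 is joined to C9, which bears O8 as its carbonyl oxygen. Beside the peracid stands an alkene with its double bond between C1 and C4, and C1 bears a methyl group in each member. The right-hand side holds an epoxide, a three-membered ring of C1, C4 and O3, next to the carboxylic acid. Three bonds form: C1-O3 and C4-O3 close the ring, and H3-O8 is a new bond on the acid. Two bonds break: O3-H3 and O3-O5 are lost. C1-C4 drops to a single bond within the ring. In the acid, O5-C9 rises to a double bond and C9-O8 drops to a single bond. The one group that is changed stands on C4: a methyl group in the methyl member, a trifluoromethoxy group, attached through its oxygen, in the trifluoromethoxy member. On the left-hand side this group sits on C4 as a substituent of the double bond, and on the right-hand side it sits on C4 as a substituent of the epoxide ring. C4 is thus itself an atom whose bonds change.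

The four reaction energies are electronic energies, computed for the gas phase; structures are not part of the comparison: reactants and products are those optimised at B3LYP-D3(BJ)/def2-SVP for both levels; lower means more negative or less positive, and a lower member is named only where the two differ by more than 1.0 kcal/mol; a reaction energy is, for both members, the difference between the separate, relaxed molecules of the two sides, left-hand side subtracted from right-hand side. At M06-2X/def2-TZVP the reaction energy of the methyl member is -55.1 kcal/mol and that of the trifluoromethoxy member -56.3 kcal/mol; the trifluoromethoxy member's reaction energy is the lower of the two, by 1.2 kcal/mol. The methyl member's reaction energy at ωB97M-V/def2-TZVP amounts to -51.8 kcal/mol, the trifluoromethoxy member's to -53.5 kcal/mol: a difference of 1.7 kcal/mol, and the trifluoromethoxy member lies lower. The difference, the trifluoromethoxy member's reaction energy less the methyl member's, is what a formal exchange would cost or give: the trifluoromethoxy member's reaction forwards together with the methyl member's backwards. Putting ωB97M-V/def2-TZVP in place of M06-2X/def2-TZVP shifts the methyl member's reaction energy by +3.3 kcal/mol and the trifluoromethoxy member's by +2.8 kcal/mol; the difference reads -1.2 kcal/mol at M06-2X/def2-TZVP and -1.7 kcal/mol at ωB97M-V/def2-TZVP and so changes by 0.5 kcal/mol. Within the class (756 counted pairs from 492 reactions), one reaction energy shifts by 3.1 kcal/mol and a pair's difference by 0.2 kcal/mol (median sizes); in eight pairs out of ten the difference changes by 0.4 kcal/mol at most; of 420 pairs with a lower member at M06-2X/def2-TZVP, that member is still the lower at ωB97M-V/def2-TZVP in 391, the other one in none, and the call is too close in 29; the pairs counted for the class include this pair. Given a further pair from this class, the difference at ωB97M-V/def2-TZVP can be put equal to the one at M06-2X/def2-TZVP, a rule that is off by 0.4 kcal/mol or less eight times out of ten; the ranking is kept in 391 of 420 ranked pairs; a difference changes by 0.2 kcal/mol in the median, a reaction energy on its own shifts by 3.1 kcal/mol: at least twice as much; whether either level is right in itself, these counts do not say. Carried over unchanged, this pair's difference would be off by 0.5 kcal/mol, outside the 0.4 kcal/mol allowed; the ranking is the same both times: the trifluoromethoxy member lies lower at M06-2X/def2-TZVP and at ωB97M-V/def2-TZVP.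

How often such an estimate holds was counted on some computed cases of the class; for further cases it may hold less often.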